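In `C[C:5]#[N+:8][CH-:1]/[CH:4]=[C:6](/c1ccccc1F)[CH3:2]>>C/[CH:5]=[N:8]/[CH:1]=[CH:4]\[C:6](c1ccccc1F)=[CH2:2]`, a methyl group sits on the nitrile carbon C5, and C6, next to the methyl carbon C2, bears an ortho-fluorophenyl group. As drawn, from left to right, this step is a [1,6] shift of hydrogen from a methyl group, cis to the dipole on the far carbon of the vinyl group, to the nitrile carbon of a C-vinyl nitrile ylide, giving a 2-azatriene. The reactant is a nitrile ylide: C5 is triply bonded to N8, which bears a formal positive charge, and N8 is singly bonded to C1, a carbon with one hydrogen and a formal negative charge. C1 is bonded to C4, which holds one hydrogen and shares a double bond with C6. The atom on the move is H2, one of the three hydrogens on C2. The reacting chain runs over six heavy atoms: C2, C6, C4, C1, N8 and C5. H2 passes from C2 to C5: H2-C2 breaks and H2-C5 forms. In the azatriene, which bears no formal charge, C5 carries its methyl group and the former H2 and is doubly bonded to N8. C2-C6 rises to a double bond, and C2 is a methylene end in the product. C4-C1 rises to a double bond, drawn with N8 and C6 cis, and C6-C4 drops to a single bond. No structure was relaxed in a solvent model: each such model acts on the gas-phase geometries as they are; barriers are heights above the reactant at its lowest located minimum; all barriers rest on electronic energies from B3LYP-D3(BJ)/def2-SVP. For this step the calculation gives a barrier of 13.1 kcal/mol in the gas phase and of 14.3 kcal/mol in a conductor-like polarizable continuum model of acetonitrile; the shift with the change of medium is +1.2 kcal/mol. Looking at all 166 counted steps of this class, the same change of medium shifts the barrier by +1.2 kcal/mol in the median, and by +0.8 kcal/mol to +1.5 kcal/mol in eight of ten; this step is one of the counted; it lies within that span. With a further step of the class in view, add 1.2 kcal/mol to its barrier in the gas phase to estimate the one in the conductor-like model of acetonitrile; the margin that goes with the estimate is 0.4 kcal/mol, the span's greatest distance from the median; the margin tells how well the one medium's barrier can stand in for the other's, nothing on the continuum model's accuracy. For the step at hand, 13.1 kcal/mol plus 1.2 kcal/mol gives 14.3 kcal/mol, the very value computed in the conductor-like model of acetonitrile, to the tenth; had nothing been added, 1.2 kcal/mol would lie between the two.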